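Reading the drawing, I look at what hangs on the reacting atoms in `C/[N:4]=[N+:9](\C)[N-:6]C(=O)CC#N.C[C:2]#[CH:3]>>C[N:4]1[N:9](C)[N:6](C(=O)CC#N)[C:2](C)=[CH:3]1`: methyl groups on two nitrogens, a carbonyl on the third, and a methyl group on one alkyne carbon. The step drawn here, read from left to right, is a 1,3-dipolar cycloaddition of an azimine to an alkyne.

The azimine is a chain of three nitrogens: N4, N9 and N6. N4 carries a methyl group and is double-bonded to N9. N9, the middle atom, carries the second methyl group and the formal plus charge. N6, at the other end of the chain, carries the formal minus charge and is bonded to a carbonyl carbon. Past that carbonyl comes a methylene carbon with a cyano group on it. The alkyne is propyne. Its triple bond runs between C2, which carries a methyl group, and C3, the terminal carbon, which carries a hydrogen.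

The two ends of the nitrogen chain are the atoms that bond to carbon. The methyl-bearing N4 joins the hydrogen-bearing C3, and the carbonyl-bearing N6 joins the methyl-bearing C2. Two bonds form, N4-C3 and N6-C2. N4-N9 drops to a single bond, and C3-C2 drops to a double bond. The product is a ring of five atoms with no formal charges. Each of its three nitrogens keeps its group and now has three single bonds, and C2 and C3 keep their methyl group and hydrogen on the ring's double bond.

Geometries from B3LYP-D3(BJ)/def2-SVP; on them electronic energies in the gas phase, barriers from the separated molecules. This step's barrier reads 5.8 kcal/mol at B3LYP-D3(BJ)/def2-SVP and 12.1 kcal/mol at ωB97M-V/def2-TZVP, a move by +6.3 kcal/mol. Of its class 255 steps are computed alike: for them that move has a median of +6.0 kcal/mol, and eight of ten lie between +3.8 kcal/mol and +7.3 kcal/mol: this step lies inside that span. The barrier at B3LYP-D3(BJ)/def2-SVP with the class's median added came within 2.2 kcal/mol of the barrier at ωB97M-V/def2-TZVP in eight of ten or more of these steps: allow for as much on a next step of the class. For this step the sum is 11.8 kcal/mol and the barrier at ωB97M-V/def2-TZVP 12.1 kcal/mol: 0.3 kcal/mol apart, within the allowance.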